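`C[C:4]#[N+:8][C-:5](c1cccc(F)c1)[CH:1]=[C:6](C)[CH3:3]`

The bond to be made is H3-C4 and the bond to be broken is H3-C3 in the reaction `C[C:4]#[N+:8][C-:5](c1cccc(F)c1)[CH:1]=[C:6](C)[CH3:3]>>C/[CH:4]=[N:8]/[C:5](c1cccc(F)c1)=[CH:1]\[C:6](C)=[CH2:3]`. The step drawn here, read from left to right, is a [1,6] shift of hydrogen from a methyl group, cis to the dipole on the far carbon of the vinyl group, to the nitrile carbon of a C-vinyl nitrile ylide, giving a 2-azatriene. The reactant, `C[C:4]#[N+:8][C-:5]([CH:1]=[C:6](C)[CH3:3])c1cccc(F)c1`, is drawn with a formal positive charge on N8 and a formal negative charge on C5. N8 has two carbon neighbours: C4, joined to it by a triple bond, and C5, joined to it by a single bond. C4 bears a methyl group and no hydrogen. C5 bears a fluorophenyl ring, with the fluorine meta to C5, and is also bonded to C1. C1 carries one hydrogen and is joined by a double bond to C6. C6 bears two methyl groups, and the carbon of one of them is C3, which is drawn with three hydrogens, H3 among them. The product, `[CH2:3]=[C:6](C)/[CH:1]=[C:5](\[N:8]=[CH:4]\C)c1cccc(F)c1`, is an open chain with no formal charges. H3 passes from C3 to C4, and C4 is a carbon with one hydrogen in the product. The carbon-nitrogen triple bond of the reactant is drawn as a double bond on the product side. C3 is a methylene end in the product, with two hydrogens, and C3-C6 rises to a double bond. C1-C5 rises to a double bond. C6-C1 drops to a single bond. The three double bonds of the chain alternate with single bonds, running from C4 through N8, C5, C1 and C6 to C3. The comparison is of electronic energies in the gas phase; reaction energies are differences between the reactant and the product, each at its lowest located minimum; one set of geometries, optimised at B3LYP-D3(BJ)/def2-SVP, serves both levels. The reaction energy of this step is -18.3 kcal/mol at B3LYP-D3(BJ)/def2-SVP, -23.0 kcal/mol at ωB97M-V/def2-TZVP: the reaction energy shifts by -4.7 kcal/mol. In this class, with 166 steps counted, the median shift is -4.0 kcal/mol, with eight of ten between -5.5 kcal/mol and -2.6 kcal/mol; this step, one of those counted, lies inside that span. With a further step of this class in hand, take 4.0 kcal/mol off the value at B3LYP-D3(BJ)/def2-SVP, and the result estimates that step's reaction energy at ωB97M-V/def2-TZVP, allowing 1.5 kcal/mol, that span's farthest reach from its median; the margin is on the shift between the two levels alone, not on how accurate either level is. This step by the rule: -18.3 kcal/mol less 4.0 kcal/mol comes to -22.3 kcal/mol; the calculation at ωB97M-V/def2-TZVP has -23.0 kcal/mol, a gap of 0.7 kcal/mol, inside the margin; without the median shift the two values lie 4.7 kcal/mol apart.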